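The question is how high the barrier of the step `N#C[C:5](=[CH2:6])[CH-:9][N+:1]#[C:7]c1cccc(C(F)(F)F)c1>>N#C[C:5]1=[CH:9][N:1]=[C:7](c2cccc(C(F)(F)F)c2)[CH2:6]1` stands, and how far that number differs from one level of theory to the next.

Start with the groups at the reacting atoms. C5 carries the cyano group and is doubly bonded to C6, a methylene end. C5 is also bonded to C9, which bears one hydrogen and the formal negative charge. C9 is joined to N1, which bears the formal positive charge and is triple-bonded to C7. C7 carries a phenyl ring with a trifluoromethyl group in the meta position. The one bond that forms is C7-C6, and the product as drawn holds a ring of five atoms: C5, C9, N1, C7 and C6. In the same step C5-C6 drops to a single bond and C9-C5 rises to a double bond, while C7-N1, triple in the reactant, is drawn double in the product. The step drawn here, read from left to right, is a 1,5-electrocyclisation of a C-vinyl nitrile ylide.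

The saddle point and the minima on both sides were optimised at B3LYP-D3(BJ)/def2-SVP, and each other level named below is a single point on those geometries. Three things are open. How high is the saddle point above the reactant? What energy separates the product from the reactant? And what shift does each single point bring against the geometry's own level?

Unless something else is named, an energy here is an electronic energy at B3LYP-D3(BJ)/def2-SVP in the gas phase and a barrier is counted from the reactant at its lowest located minimum. The calculation gives a barrier that comes to 10.8 kcal/mol in electronic energy above the reactant at its lowest located minimum at B3LYP-D3(BJ)/def2-SVP in the gas phase. For the whole step it finds a reaction energy of -46.8 kcal/mol in electronic energy between the reactant and the product, each at its lowest located minimum at B3LYP-D3(BJ)/def2-SVP in the gas phase.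

Now the single points, one functional after the other and, within a functional, one basis set after the other. The opening single point comes with a barrier that comes to 10.9 kcal/mol in electronic energy above the reactant at its lowest located minimum at M06-2X/6-311+G(d,p)//B3LYP-D3(BJ)/def2-SVP in the gas phase. The product side comes with a reaction energy of -51.7 kcal/mol in electronic energy between the reactant and the product, each at its lowest located minimum at M06-2X/6-311+G(d,p)//B3LYP-D3(BJ)/def2-SVP in the gas phase. And the shift? Going from B3LYP-D3(BJ)/def2-SVP to M06-2X/6-311+G(d,p)//B3LYP-D3(BJ)/def2-SVP, in electronic energy in the gas phase, moves the barrier, counted from the reactant at its lowest located minimum, by 0.1 kcal/mol: the two values count as about the same.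

The next single point keeps that functional and changes the basis set. The saddle point now carries a barrier that comes to 11.4 kcal/mol in electronic energy above the reactant at its lowest located minimum at M06-2X/def2-TZVP//B3LYP-D3(BJ)/def2-SVP in the gas phase. For the whole step the single points yield a reaction energy of -50.7 kcal/mol in electronic energy between the reactant and the product, each at its lowest located minimum at M06-2X/def2-TZVP//B3LYP-D3(BJ)/def2-SVP in the gas phase. What is the shift this time? Going from B3LYP-D3(BJ)/def2-SVP to M06-2X/def2-TZVP//B3LYP-D3(BJ)/def2-SVP, in electronic energy in the gas phase, moves the barrier, counted from the reactant at its lowest located minimum, by 0.6 kcal/mol: the two values count as about the same.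

The two remaining levels keep that basis set and change the functional. The first of them comes with a barrier that comes to 10.5 kcal/mol in electronic energy above the reactant at its lowest located minimum at ωB97X-D/def2-TZVP//B3LYP-D3(BJ)/def2-SVP in the gas phase. Reactant and product are separated by a reaction energy of -52.2 kcal/mol in electronic energy between the reactant and the product, each at its lowest located minimum at ωB97X-D/def2-TZVP//B3LYP-D3(BJ)/def2-SVP in the gas phase. Which shift belongs to this single point? Going from B3LYP-D3(BJ)/def2-SVP to ωB97X-D/def2-TZVP//B3LYP-D3(BJ)/def2-SVP, in electronic energy in the gas phase, moves the barrier, counted from the reactant at its lowest located minimum, by 0.3 kcal/mol: the two values count as about the same.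

The last single point comes with a barrier that comes to 8.8 kcal/mol in electronic energy above the reactant at its lowest located minimum at ωB97M-V/def2-TZVP//B3LYP-D3(BJ)/def2-SVP in the gas phase. The step as a whole comes with a reaction energy of -53.8 kcal/mol in electronic energy between the reactant and the product, each at its lowest located minimum at ωB97M-V/def2-TZVP//B3LYP-D3(BJ)/def2-SVP in the gas phase. And the shift here? Going from B3LYP-D3(BJ)/def2-SVP to ωB97M-V/def2-TZVP//B3LYP-D3(BJ)/def2-SVP, in electronic energy in the gas phase, lowers the barrier, counted from the reactant at its lowest located minimum, by 2.0 kcal/mol.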